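`C/[N:9]=[CH:3]/[CH:1]=[C:2](/c1cccc([N+](=O)[O-])c1)[CH3:7]>>C[NH:9]/[CH:3]=[CH:1]\[C:2](c1cccc([N+](=O)[O-])c1)=[CH2:7]`

`CC(C)(C)O/[C:2](=[CH:1]/[CH:3]=[N:9]/C)[CH3:7]>>CC(C)(C)O[C:2](/[CH:1]=[CH:3]\[NH:9]C)=[CH2:7]`

Each of the two reactions drawn here, read from left to right, is a [1,5] sigmatropic shift of hydrogen from a methyl group, cis to the imine carbon and facing the lone pair of nitrogen, to the nitrogen of a 1-azadiene, giving a dienamine.

The single change between the two structures is the group on C2. The 3-nitrophenyl member carries a benzene ring there, bonded through a ring carbon and bearing a nitro group meta to that carbon; the tert-butoxy member carries an oxygen, which is bonded in turn to a tertiary carbon with three methyl groups. The rest of the two reactants is the same. Each is an open chain in which N9, bearing a methyl group, is double-bonded to C3, C3 is singly bonded to C1, and C1 is double-bonded to C2. C2 also bears C7, the carbon of a methyl group, and H7 is one of the hydrogens on C7. In both members H7-N9 forms and H7-C7 breaks. Along the chain, C3-N9 drops to a single bond, C1-C3 rises to a double bond, C2-C1 drops to a single bond and C7-C2 rises to a double bond. The changed group stands on C2, which is directly bonded to C7, the carbon that gives up H7, and lies three bonds from N9, the atom that receives it. Each product is a dienamine, with the former H7 on N9 and a terminal methylene group at C7, and it keeps the group on C2 of its reactant.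

At 1.0 kcal/mol or less a gap counts as too close to call; each structure is the one optimised in the gas phase, with the solvent model added by a single-point calculation; the numbers compared are electronic energies at B3LYP-D3(BJ)/def2-SVP; both members' barriers are counted from the reactant at its lowest located minimum.

The 3-nitrophenyl member's barrier stands at 24.2 kcal/mol and the tert-butoxy member's at 25.5 kcal/mol in the gas phase; between the two lies a gap of 1.3 kcal/mol, the 3-nitrophenyl member being the lower.

In a conductor-like polarizable continuum model of toluene one finds a barrier of 24.4 kcal/mol for the 3-nitrophenyl member and of 26.2 kcal/mol for the tert-butoxy member; between the two lies a gap of 1.8 kcal/mol, the 3-nitrophenyl member being the lower.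

The 3-nitrophenyl member's barrier moves by +0.2 kcal/mol from the gas phase to the conductor-like model of toluene, the tert-butoxy member's by +0.7 kcal/mol; the gap between the two, counted as the tert-butoxy member's barrier less the 3-nitrophenyl member's, changes from +1.3 kcal/mol to +1.8 kcal/mol, by 0.5 kcal/mol.

With 163 pairs of 135 reactions of this class counted, the same change of medium moves a barrier by 0.2 kcal/mol in the median and a pair's gap by 0.2 kcal/mol, sizes without sign; eight of ten gaps move by 0.6 kcal/mol or less; taken over the 91 pairs whose gap is called in the gas phase: the same order in the conductor-like model of toluene in 86, the other order in none, too close to call in 5; this pair is among those counted.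

As for a further pair of this class, the gap in the conductor-like model of toluene is estimated as the gap in the gas phase, plus or minus 0.6 kcal/mol in eight cases of ten; a barrier's own median move, 0.2 kcal/mol, does not exceed a gap's 0.2 kcal/mol; none of these numbers says how accurate the continuum model is.

With 0.5 kcal/mol, the move of this pair's gap lies within the allowance of 0.6 kcal/mol; and the order stands: the lower barrier is the 3-nitrophenyl member's in the gas phase and in the conductor-like model of toluene.

How often such an estimate holds was counted on some computed cases of the class; for further cases it may hold less often.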